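The question: how high is the barrier for the rearrangement of `O=C(C(F)(F)F)/[CH:6]=[CH:4]/[CH2:9][O:8][CH:3]=[CH2:7]` through a chair transition state and through a boat transition state, and what tells the two apart?

As drawn, the reacting atoms form an open chain in the order C7, C3, O8, C9, C4, C6. C7 is an unsubstituted methylene end, doubly bonded to C3, and C3 carries O8. O8 links this vinyl unit to the methylene carbon C9. C9 stands on C4, and C4 is doubly bonded to C6, with the trans geometry drawn. C6, at the other end of the chain, carries the one substituent of the array, the trifluoroacetyl group, whose carbonyl carbon is joined directly to C6. Apart from hydrogen, no other group sits on any of these atoms.

C7 and C6 are the two ends of the chain, so a new bond between them closes a ring of six atoms at the transition state. C7-C6 forms and O8-C9 breaks. C3-O8 rises to a double bond and C9-C4 rises to a double bond, while C7-C3 drops to a single bond and C4-C6 drops to a single bond. C6 becomes a stereocentre that bears the trifluoroacetyl group, a vinyl group made of C4 and C9, and the chain of C7 and the aldehyde carbon C3.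

Both paths make and break exactly these bonds, from the same reactant. They go by different names: in one the reacting atoms form a chair, in the other a boat, and in both the carbonyl of the trifluoroacetyl group is s-cis to the C4-C6 double bond. As drawn, the chair path leads to `C=C[C@H](CC=O)C(=O)C(F)(F)F`, the boat path to `C=C[C@@H](CC=O)C(=O)C(F)(F)F`. These are mirror images, and the hand drawn at C6 is arbitrary: the reactant is achiral, so each path gives both enantiomers.

The forecaster reasoned that the trans double bond would force the trifluoroacetyl group into a pseudoequatorial position in the chair. The forecaster reasoned that this position would leave the group's conjugation with the alkene undisturbed. The forecaster expected that the boat would bring the same group into a flagpole-like environment. The forecaster thought that the two double bonds would be eclipsed in the boat. The forecaster reasoned that the unsubstituted vinyl ether half would offer nothing to compensate. The forecaster argued that the ketone would lower both barriers about equally and would leave their ordering unchanged. The forecaster expected that the chair path would have the lower barrier, and it guessed a size for the gap between the two.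

The level is ωB97M-V/def2-TZVP//B3LYP-D3(BJ)/def2-SVP in the gas phase and the energies are given in electronic energy, unless something else is named; a barrier is counted from the reactant at its lowest located minimum. Turning to the two barriers, the blind forecast that the chair path would have the lower barrier holds: the barrier in electronic energy above the reactant at its lowest located minimum at ωB97M-V/def2-TZVP//B3LYP-D3(BJ)/def2-SVP in the gas phase on the chair path, 35.5 kcal/mol, is lower than that on the boat path, 40.2 kcal/mol. The blind forecast of 4.0 kcal/mol for the gap by which the chair path would lie below the other, both barriers taken in electronic energy above the reactant at its lowest located minimum at ωB97M-V/def2-TZVP//B3LYP-D3(BJ)/def2-SVP in the gas phase, came out 0.7 kcal/mol too small, which counts as a hit.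

In the calculation, the barrier in electronic energy above the reactant at its lowest located minimum at ωB97M-V/def2-TZVP//B3LYP-D3(BJ)/def2-SVP in the gas phase of the chair path lies 4.7 kcal/mol below that of the boat path, and the chair path is favoured over the boat path, of the paths computed. The products come next: the reaction energy in electronic energy between the separate, relaxed molecules of the two sides at ωB97M-V/def2-TZVP//B3LYP-D3(BJ)/def2-SVP in the gas phase on the boat path, -14.5 kcal/mol, and that on the chair path, -14.5 kcal/mol, are about the same.

Then the transition states themselves. By bond order is meant the Wiberg bond order in the IAO basis, by charge the IAO charge, at B3LYP-D3(BJ)/def2-SVP. The two paths are about the same in the share of its change in bond order that C7-C6 has made, the share of its change in bond order that O8-C9 has made, the charge on C7, the charge on O8, the charge on C9 and the charge on C6, all at the transition state. For the place of each saddle point along its path, the transition state is central in both paths. As for C7-C6 and O8-C9, at the chair transition state, O8-C9 is further along than C7-C6, and at the boat transition state, O8-C9 is further along than C7-C6.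

Last, the pair of barriers once more: the barrier in electronic energy above the reactant at its lowest located minimum at B3LYP-D3(BJ)/def2-SVP in the gas phase on the boat path, 32.6 kcal/mol, is higher than that on the chair path, 29.1 kcal/mol.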